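How high is the barrier when one aromatic ring swings past another about the single bond that joins them? The drawings `[c:6]1(NCC2NCCN=2)ccc[cH:3][c:2]1-[c:1]1[cH:4]cc[n:7]1[CH2:5]C`, case A, and `c1cc(ccc1)C[n:10]1c(n[cH:12][c:16]1-[c:13]1[c:15]([C:9]#N)c([nH]c(-c2ccc(cc2)Br)[cH:11]1)=O)SC`, case B, put this question at C1-C2 and at C13-C16. The step, each time, is a rotation around the bond linking two aromatic rings, by way of the flat form. Each axis joins a five-membered ring, with a ring nitrogen beside the axis, to a six-membered ring. Both geometries and energies were produced by the neural network potential OrbMol v2. In case A the five-membered ring holds a single nitrogen and the six-membered ring is a benzene ring, whereas in case B the five-membered ring holds a second nitrogen and a methylthio group, and the six-membered ring contains a ring nitrogen next to a carbonyl carbon. Of the four atoms beside the axis of case A, N7 bears a methylene carbon, C4 bears a hydrogen, C6 bears a nitrogen substituent and C3 bears a hydrogen. Around C13-C16 of case B, C11 bears a hydrogen, C15 bears a cyano group, C12 bears a hydrogen and N10 bears a methylene carbon. A methylene carbon and ring hydrogens appear in both lists; only the fourth neighbour differs, an amine nitrogen against a cyano group. In the flat form of case A N7 lines up with C3, and C4 with C6. Going through the plane brings C15 of case B past C12 and C11 past N10. The potential mimics ωB97M-V in def2-TZVPD. The values below are read at the start, at the saddle point and at the end of each path. Barriers count from the first minimum, as gas-phase electronic energy. The first path crosses a saddle point 13.3 kcal/mol above the start for case A. Each barrier comes from one starting conformer only. At the start the twist of one ring against the other of case A is about 70°, at the transition state 6°, at the end about 70°. At the saddle point, where N7 of case A meets C3, H5···H3 is down to 1.77 Å. End minus start of case A comes to 0.2 kcal/mol, and the two count as level. The second path has a barrier of 4.5 kcal/mol for case B. The angle between the two ring planes of case B moves from about 35° through 8° in the transition structure to about 55°. Where C15 of case B passes C12, the nearest approach is C9···H12 at 2.34 Å. The end of case B lies at 0.3 kcal/mol against the start, which counts as level. A single transition state was found for each molecule, and more may exist. Set side by side, the two saddle points give one comparison. Case A has the higher barrier, 8.8 kcal/mol above that of case B. The drawings carry further detail: case A has an ethyl group on N7 and a side chain ending in a five-membered ring with two nitrogens, and case B has a benzyl group on N10 and a bromophenyl group on its six-membered ring. The molecules differ in more than the groups next to the axis.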